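Which bonds change in the step `C[C:5]#[N+:2][N-:3][C:4](C1CCCC1)=[CH2:7]>>C[C:5]1=[N:2][N:3]=[C:4](C2CCCC2)[CH2:7]1`, and how high is its barrier?

As drawn, from left to right, this step is a 1,5-electrocyclisation of an N-vinyl nitrile imine.

C5-C7 has to form, and it is the one new bond of the step. No bond has to break: the remaining changes are changes of bond order. C5-N2 is a triple bond in the reactant and a double bond in the product, C4-C7 drops to a single bond, and N3-C4 rises to a double bond. N3-N2 is drawn as a single bond on both sides of the arrow.

The reactant holds an open stretch of five atoms, C5, N2, N3, C4 and C7 in that order, and the new bond joins its two ends. C5 carries a methyl group and has N2 as its one other neighbour. N2 bears the formal positive charge and N3 the formal negative charge, and neither nitrogen carries a hydrogen or any substituent. C4 has three neighbours on both sides of the arrow: N3, C7 and the ring carbon of a cyclopentyl group. C7 is a terminal methylene with two hydrogens and C4 as its one neighbour other than hydrogen. The cyclopentyl ring lies outside the stretch of five atoms, and none of its bonds changes. No hydrogen moves in the step, and the methyl group stays on C5.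

What is new in the product is a five-membered ring of C5, N2, N3, C4 and C7, free of formal charges as drawn, in which C7 is a methylene linking the carbon with the methyl group to the carbon with the cyclopentyl group.

Barriers from the reactant at its lowest located minimum, in electronic energy, in the gas phase, on geometries optimised at B3LYP-D3(BJ)/def2-SVP. From B3LYP/def2-SVP to B3LYP-D3(BJ)/def2-SVP this step's barrier goes from 19.1 kcal/mol to 17.9 kcal/mol: by -1.2 kcal/mol. Of its class 52 steps are computed alike: for them that move has a median of -1.8 kcal/mol, and eight of ten lie between -2.0 kcal/mol and -1.2 kcal/mol: this step lies at the upper edge of that span. What to allow for on a next step of this class computed alike: 0.6 kcal/mol around the barrier at B3LYP/def2-SVP with the class's median added, as in eight of ten or more of these steps. For this step too the sum came within the allowance: 17.3 kcal/mol, 0.6 kcal/mol from its barrier at B3LYP-D3(BJ)/def2-SVP; without the median added the miss is 1.2 kcal/mol; this step is one of the 52 steps counted.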